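`CO[c:6]1[cH:4][cH:7]o[cH:9]1.c1coc(C[CH:8]=[O:1])n1`

The ring to keep in view is the one the reacting atoms form at the saddle point, six atoms in all: C7, C4, C6, C9, O1 and C8, in the step `CO[c:6]1[cH:4][cH:7]o[cH:9]1.c1coc(C[CH:8]=[O:1])n1>>CO[C:6]1=[CH:4][C@H:7]2O[C@@H:9]1[O:1][C@H:8]2Cc1ncco1`.

As drawn, from left to right, this step is a hetero-Diels-Alder reaction of a diene with a heterodienophile.

Reading the structures: C7 and C9 are the two carbons next to the ring oxygen of the diene `CO[c:6]1[cH:4][cH:7]o[cH:9]1`, and C6, between C4 and C9, bears the methoxy group. C8 and O1 are the aldehyde carbon and oxygen of `[O:1]=[CH:8]Cc1ncco1`. Two bonds form, C7-C8 and C9-O1. C8-O1 drops to a single bond. C4-C6 rises to a double bond. C7-C4 drops to a single bond, and so does C6-C9. The old ring oxygen still joins C7 and C9 in the product. The transition state is endo.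

The saddle point and the minima on both sides were optimised at B3LYP-D3(BJ)/def2-SVP, and every other level is a single point on those geometries. How high is the barrier at the geometry's own level? What do the other levels give for those same structures, and on which side of zero does the reaction energy fall at each?

For these notes, the setting, unless another is named: electronic energy, B3LYP-D3(BJ)/def2-SVP, the gas phase, with a barrier measured from the separated molecules. The geometry's own level gives a 19.1 kcal/mol barrier above the separated molecules, in electronic energy at B3LYP-D3(BJ)/def2-SVP in the gas phase. Take away the dispersion term, keep the basis set, and those structures carry a 26.9 kcal/mol barrier above the separated molecules, in electronic energy at B3LYP/def2-SVP//B3LYP-D3(BJ)/def2-SVP in the gas phase. With the dispersion term back in, one basis set after another: the calculation has a 17.1 kcal/mol barrier above the separated molecules, in electronic energy at B3LYP-D3(BJ)/6-31G(d)//B3LYP-D3(BJ)/def2-SVP in the gas phase, and then a 22.4 kcal/mol barrier above the separated molecules, in electronic energy at B3LYP-D3(BJ)/def2-TZVP//B3LYP-D3(BJ)/def2-SVP in the gas phase. Two other functionals remain, each with its own basis set, and they come to an 18.5 kcal/mol barrier above the separated molecules, in electronic energy at M06-2X/6-31G(d)//B3LYP-D3(BJ)/def2-SVP in the gas phase and a 23.3 kcal/mol barrier above the separated molecules, in electronic energy at ωB97X-D/def2-TZVP//B3LYP-D3(BJ)/def2-SVP in the gas phase.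

Now the product side, level by level in the same sequence. The sequence opens with a -2.0 kcal/mol reaction energy between the separate, relaxed molecules of the two sides, in electronic energy at B3LYP-D3(BJ)/def2-SVP in the gas phase and a 5.4 kcal/mol reaction energy between the separate, relaxed molecules of the two sides, in electronic energy at B3LYP/def2-SVP//B3LYP-D3(BJ)/def2-SVP in the gas phase. Next stand a -4.8 kcal/mol reaction energy between the separate, relaxed molecules of the two sides, in electronic energy at B3LYP-D3(BJ)/6-31G(d)//B3LYP-D3(BJ)/def2-SVP in the gas phase and a 2.0 kcal/mol reaction energy between the separate, relaxed molecules of the two sides, in electronic energy at B3LYP-D3(BJ)/def2-TZVP//B3LYP-D3(BJ)/def2-SVP in the gas phase. It closes with a -10.0 kcal/mol reaction energy between the separate, relaxed molecules of the two sides, in electronic energy at M06-2X/6-31G(d)//B3LYP-D3(BJ)/def2-SVP in the gas phase and a -3.2 kcal/mol reaction energy between the separate, relaxed molecules of the two sides, in electronic energy at ωB97X-D/def2-TZVP//B3LYP-D3(BJ)/def2-SVP in the gas phase.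

Then the shifts in the barrier, each taken against the geometry's own level, beginning with the dispersion term by itself. Here, at B3LYP-D3(BJ)/def2-SVP, in electronic energy, the D3(BJ) dispersion term lowers the barrier, counted from the separated molecules, by 7.8 kcal/mol. For the first of the basis set changes, in electronic energy in the gas phase, the change from B3LYP-D3(BJ)/def2-SVP to B3LYP-D3(BJ)/6-31G(d)//B3LYP-D3(BJ)/def2-SVP lowers the barrier, counted from the separated molecules, by 2.0 kcal/mol. For the second, in electronic energy in the gas phase, the change from B3LYP-D3(BJ)/def2-SVP to B3LYP-D3(BJ)/def2-TZVP//B3LYP-D3(BJ)/def2-SVP raises the barrier, counted from the separated molecules, by 3.3 kcal/mol. Turning to the other functionals, in electronic energy in the gas phase, the change from B3LYP-D3(BJ)/def2-SVP to M06-2X/6-31G(d)//B3LYP-D3(BJ)/def2-SVP moves the barrier, counted from the separated molecules, by 0.6 kcal/mol: the two values count as about the same. And for the closing single point, in electronic energy in the gas phase, the change from B3LYP-D3(BJ)/def2-SVP to ωB97X-D/def2-TZVP//B3LYP-D3(BJ)/def2-SVP raises the barrier, counted from the separated molecules, by 4.2 kcal/mol.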